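In the reactant `C[C:9]([CH3:4])=[C:7](F)[CH:6]=[O:5]`, C9 bears two methyl groups, one of which is C4 with its hydrogen H4, and a double bond joins C9 to C7. C7 bears a fluorine atom and the formyl carbon C6, which carries one hydrogen and is double-bonded to the oxygen O5. The product as drawn is `C[C:9](=[CH2:4])/[C:7](F)=[CH:6]\[OH:5]`. As drawn, from left to right, this step is a [1,5] sigmatropic shift of hydrogen from a methyl group, cis to the carbonyl group, to the oxygen of an enone or enal, giving a dienol. The H4-C4 bond breaks and the H4-O5 bond forms. C4-C9 rises to a double bond, C9-C7 drops to a single bond, C7-C6 rises to a double bond, and C6-O5 drops to a single bond. O5 now stands as a hydroxyl oxygen on C6, C4 is a methylene end, and the fluorine atom lies on a carbon of the new C7-C6 double bond. The geometries come from B3LYP-D3(BJ)/def2-SVP; the barriers, electronic energies in the gas phase, count from the reactant at its lowest located minimum. This step's barrier reads 31.0 kcal/mol at B3LYP-D3(BJ)/def2-SVP and 33.3 kcal/mol at ωB97M-V/def2-TZVP, a move by +2.3 kcal/mol. Eight of ten of the 225 steps of its class computed alike show a move between +2.1 kcal/mol and +3.7 kcal/mol, with a median of +2.9 kcal/mol: this step lies inside that span. For a next step computed alike expect the barrier at ωB97M-V/def2-TZVP within 0.8 kcal/mol of its barrier at B3LYP-D3(BJ)/def2-SVP plus the class's median: for eight of ten or more of the counted steps the allowance was enough. Before anything is added, this step's two barriers stand 2.3 kcal/mol apart; counting the median in, the sum is 33.9 kcal/mol, the distance 0.6 kcal/mol: within the allowance. The 225 steps counted include this step.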